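Three bonds have to be made or broken in `CC[S:6]([CH2:9][CH3:3])=[N:8]S(=O)(=O)c1ccco1>>[CH2:3]=[CH2:9].CC[S:6][NH:8]S(=O)(=O)c1ccco1`: H3-N8 forms, while H3-C3 and C9-S6 break. As drawn, from left to right, this step is a syn elimination of a sulfilimine over five centres, the nitrogen taking the beta hydrogen, giving an alkene and a sulfenamide. In the reactant `CC[S:6]([CH2:9][CH3:3])=[N:8]S(=O)(=O)c1ccco1`, the sulfur S6 carries two ethyl groups and a double bond to the nitrogen N8. One of these ethyl groups supplies the reacting carbons: C9 is its methylene carbon, bonded directly to S6, and C3 is its methyl carbon, bearing H3 among its three hydrogens. The only substituent on N8 is a sulfonyl group, whose sulfur carries two oxygens and is bonded to a furan ring at the carbon next to the ring oxygen. C3-C9 rises to a double bond. These two carbons leave as ethene, `[CH2:3]=[CH2:9]`. In the other product, `CC[S:6][NH:8]S(=O)(=O)c1ccco1`, S6 bears the remaining ethyl group and a single bond to N8, and N8 now bears the former H3 beside the sulfonyl group. The geometries come from B3LYP-D3(BJ)/def2-SVP; the barriers, electronic energies in the gas phase, count from the reactant at its lowest located minimum. From M06-2X/def2-TZVP to ωB97M-V/def2-TZVP this step's barrier goes from 33.9 kcal/mol to 34.8 kcal/mol: by +0.9 kcal/mol. Of its class 95 steps are computed alike: for them that move has a median of +1.2 kcal/mol, and eight of ten lie between +0.8 kcal/mol and +1.6 kcal/mol: this step lies inside that span. The ωB97M-V/def2-TZVP barrier of a next step computed alike is estimated from its M06-2X/def2-TZVP barrier by adding the class's median, and 0.4 kcal/mol is the allowance: among the steps counted the allowance covered eight of ten or more. Two distances for this step: 0.9 kcal/mol between its barriers at M06-2X/def2-TZVP and at ωB97M-V/def2-TZVP as they stand, 0.3 kcal/mol once the median is added (35.1 kcal/mol): the latter is within the allowance. This step is itself among the 95 steps counted.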